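`Cl[c:8]1o[cH:4][cH:7][cH:5]1.C[N:6]=[O:3]`

Notes to self, the nitroso addition to chlorofuran. The ring in which everything happens runs C4, N6, O3, C8, C5, C7: at the saddle point the reacting atoms form a ring of six atoms, and the approach is endo. The reaction as drawn is `Cl[c:8]1o[cH:4][cH:7][cH:5]1.C[N:6]=[O:3]>>C[N:6]1[C@@H:4]2O[C@@:8](Cl)([CH:5]=[CH:7]2)[O:3]1`.

Reading it off the structures. The diene part belongs to `Cl[c:8]1[cH:5][cH:7][cH:4]o1`, a five-membered ring with one oxygen, where C8 carries the chlorine and C4 is the carbon on the other side of the ring oxygen. The other molecule is `C[N:6]=[O:3]`, with a methyl group on N6 and a double bond from N6 to O3. Two new bonds appear: C4-N6 forms, and C8-O3 forms. Nitrogen goes to the carbon bearing hydrogen, oxygen to the carbon bearing chlorine. Inside the old furan, C4-C7 drops to a single bond, C5-C8 drops to a single bond, and C7-C5 rises to a double bond. N6-O3 drops to a single bond. The product `C[N:6]1[O:3][C@:8]2(Cl)[CH:5]=[CH:7][C@H:4]1O2` is bicyclic, with the former ring oxygen bridging C4 and C8.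

The saddle point and the minima on both sides were optimised at B3LYP-D3(BJ)/def2-SVP; each of the other levels is a single point on those structures. Questions to keep open while reading on. How high is the barrier at the geometry's own level? What does each of the other levels give for the same climb? What do they give for the reaction energy?

Convention before any energy: barriers are counted from the separated molecules; unless something else is named they are given in electronic energy, in the gas phase, at B3LYP-D3(BJ)/def2-SVP.

For the barriers, taking the levels by name, the barrier in electronic energy above the separated molecules in the gas phase, always with the saddle point and the minima on both sides as optimised at B3LYP-D3(BJ)/def2-SVP, comes to 13.0 kcal/mol at B3LYP-D3(BJ)/def2-SVP, 18.5 kcal/mol at B3LYP/6-31G(d), 16.7 kcal/mol at B3LYP-D3(BJ)/def2-TZVP, 16.3 kcal/mol at M06-2X/6-31G(d) and 18.2 kcal/mol at ωB97X-D/6-311+G(d,p).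

Now the reaction energies, same order of levels. At the geometry's own level the step has a reaction energy in electronic energy between the separate, relaxed molecules of the two sides at B3LYP-D3(BJ)/def2-SVP in the gas phase that comes to -4.8 kcal/mol. Next in line stands a reaction energy in electronic energy between the separate, relaxed molecules of the two sides at B3LYP/6-31G(d)//B3LYP-D3(BJ)/def2-SVP in the gas phase that comes to -1.3 kcal/mol. Then comes a reaction energy in electronic energy between the separate, relaxed molecules of the two sides at B3LYP-D3(BJ)/def2-TZVP//B3LYP-D3(BJ)/def2-SVP in the gas phase that comes to -0.5 kcal/mol. The fourth entry is a reaction energy in electronic energy between the separate, relaxed molecules of the two sides at M06-2X/6-31G(d)//B3LYP-D3(BJ)/def2-SVP in the gas phase that comes to -11.9 kcal/mol. The fifth is a reaction energy in electronic energy between the separate, relaxed molecules of the two sides at ωB97X-D/6-311+G(d,p)//B3LYP-D3(BJ)/def2-SVP in the gas phase that comes to -5.6 kcal/mol.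

Finally the shifts of the barrier against the geometry's own level, worth having side by side for later. Going from B3LYP-D3(BJ)/def2-SVP to B3LYP/6-31G(d)//B3LYP-D3(BJ)/def2-SVP, in electronic energy in the gas phase, raises the barrier, counted from the separated molecules, by 5.4 kcal/mol. Going from B3LYP-D3(BJ)/def2-SVP to B3LYP-D3(BJ)/def2-TZVP//B3LYP-D3(BJ)/def2-SVP, in electronic energy in the gas phase, raises the barrier, counted from the separated molecules, by 3.7 kcal/mol. Going from B3LYP-D3(BJ)/def2-SVP to M06-2X/6-31G(d)//B3LYP-D3(BJ)/def2-SVP, in electronic energy in the gas phase, raises the barrier, counted from the separated molecules, by 3.2 kcal/mol. Going from B3LYP-D3(BJ)/def2-SVP to ωB97X-D/6-311+G(d,p)//B3LYP-D3(BJ)/def2-SVP, in electronic energy in the gas phase, raises the barrier, counted from the separated molecules, by 5.1 kcal/mol.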